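What exactly changes between the two sides of this step, atom by atom?

The ring of atoms in which the bonds change can be read off the reaction as drawn: `[CH2:3]=[CH:5][CH:6]=[O:1].C1CO[CH:7]=[CH:4]C1>>C1CO[C@H:7]2[CH2:3][CH:5]=[CH:6][O:1][C@H:4]2C1`. As drawn, from left to right, this step is a hetero-Diels-Alder reaction of a heterodiene with an alkene. That ring has six atoms, four from the open-chain molecule and two from the cyclic one.

The open-chain molecule is acrolein, an aldehyde with three carbons. C3 is its methylene end, C3-C5 is drawn double, C5-C6 is drawn single, and C6-O1 is the carbonyl double bond. The cyclic molecule is a dihydropyran, a six-membered cyclic enol ether, and C7-C4 is its carbon-carbon double bond. C7 carries the ring oxygen, and C4 carries a ring methylene group.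

The product side holds one molecule, made of two six-membered rings fused at C7-C4, each ring with one oxygen. Two bonds form: C3-C7 and O1-C4. C3-C5, C6-O1 and C7-C4 each drop to a single bond, and C5-C6 rises to a double bond. The new ring is a second cyclic enol ether, with O1 bonded to C6 of that double bond. C7 and C4 are drawn as stereocentres, each bearing one hydrogen.

A reaction energy here is the product side's energy less the reactant side's, taken between the separate, relaxed molecules of the two sides; the geometries, the harmonic frequencies and the energies all come from one level, B3LYP-D3(BJ)/def2-SVP in the gas phase; throughout this class two molecules become one; free energies are for ideal gases at 298.15 K, each species at 1 atm. The electronic reaction energy of this step, -30.3 kcal/mol, becomes -11.1 kcal/mol in free energy: the correction amounts to +19.2 kcal/mol. +15.5 kcal/mol is the entropy term by itself: two freely moving molecules have become one, which trades translation and rotation for vibration; beside the entropy term stands +3.7 kcal/mol of zero-point energy and thermal enthalpy. For the 22,021 computed steps of whatever class in which two molecules become one, the largest with 28 non-hydrogen atoms, the median of the corrections is +18.1 kcal/mol and four in five fall between +16.1 kcal/mol and +19.7 kcal/mol; a step of an unknown class can go by this: add 18.1 kcal/mol to its electronic reaction energy, give or take 2.0 kcal/mol. The margin is too narrow for some kinds of joining, though, whose correction is only about 15 kcal/mol. Counting this class alone, 174 steps give a median correction of +19.1 kcal/mol, four in five between +18.3 kcal/mol and +19.8 kcal/mol; this step lies inside that range. The class's rule gives a further step's reaction energy in free energy as its electronic reaction energy plus 19.1 kcal/mol, give or take 0.8 kcal/mol (how far that range reaches from its median); both margins are on the correction between the two kinds of energy, neither on the level's own error. Worked on this step, the rule by the count of molecules gives -12.2 kcal/mol; computed: -11.1 kcal/mol; 1.1 kcal/mol apart, inside the count's margin of 2.0 kcal/mol. With the class known, -30.3 kcal/mol plus 19.1 kcal/mol comes to -11.2 kcal/mol, which leaves 0.1 kcal/mol to the computed -11.1 kcal/mol, inside the class's margin of 0.8 kcal/mol; the nearer estimate is the class's.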